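In `CC(=O)[N:7]=[S@:5](c1ccccc1)[CH2:3][CH:1]=[CH2:9]>>CC(=O)[N:7]([CH2:9][CH:1]=[CH2:3])[S:5]c1ccccc1`, S5 on the left carries a phenyl ring, the allyl chain through C3 and a double bond to N7, and N7 bears an acetyl group. C1 stands next to C3 and holds the double bond to the terminal carbon C9. On the right, N7 bears the acetyl group, S5 with its phenyl ring, and the allyl chain through C9, while the double bond joins C1 and C3. As drawn, from left to right, this step is a [2,3] rearrangement of an allyl sulfilimine to an N-allyl sulfenamide. Read from the drawing, C9-N7 forms and C3-S5 breaks, while C1-C3 rises to a double bond and C9-C1 and S5-N7 drop to single bonds.

The forecaster reasoned that the sulfur-nitrogen double bond on the left was polarized and weak. It reasoned that trading a carbon-sulfur bond for a carbon-nitrogen bond should release energy. It expected a relaxed sulfur-nitrogen single bond to add to that gain. The step should thus be exothermic. The forecaster judged that the short allyl chain should make the geometry of the shift easy to reach. It reasoned that the long sulfur-carbon bond should stretch easily. The forecaster thought that nitrogen should attack the alkene end as a good nucleophile, and that the acetyl group should dampen this and raise the barrier somewhat.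

Unless something else is named, an energy here is an electronic energy at ωB97M-V/def2-TZVP on geometries from B3LYP-D3(BJ)/def2-SVP in the gas phase, and a barrier is counted from the reactant at its lowest located minimum. The calculation gives a 22.2 kcal/mol barrier in electronic energy above the reactant at its lowest located minimum at ωB97M-V/def2-TZVP//B3LYP-D3(BJ)/def2-SVP in the gas phase. On the height of the saddle point, the blind forecast of 21.0 kcal/mol for the barrier in electronic energy above the reactant at its lowest located minimum at ωB97M-V/def2-TZVP//B3LYP-D3(BJ)/def2-SVP in the gas phase was 1.2 kcal/mol too low, which counts as a hit.

The first correction leads to a 21.2 kcal/mol barrier in electronic energy with zero-point energy above the reactant at its lowest located minimum at ωB97M-V/def2-TZVP//B3LYP-D3(BJ)/def2-SVP in the gas phase. Next comes a 21.0 kcal/mol barrier in enthalpy above the reactant at its lowest located minimum at ωB97M-V/def2-TZVP//B3LYP-D3(BJ)/def2-SVP in the gas phase. The activation quantity that enters the rate constant compares the transition state and the reactant with all thermal terms included. The harmonic treatment brings a 20.1 kcal/mol barrier in free energy (harmonic, 1 atm) above the reactant at its lowest located minimum at ωB97M-V/def2-TZVP//B3LYP-D3(BJ)/def2-SVP in the gas phase. The treatment of the low modes brings a 20.9 kcal/mol barrier in free energy (low modes after Grimme, 1 atm) above the reactant at its lowest located minimum at ωB97M-V/def2-TZVP//B3LYP-D3(BJ)/def2-SVP in the gas phase. The other standard state comes with a 20.1 kcal/mol barrier in free energy (harmonic, 1 M) above the reactant at its lowest located minimum at ωB97M-V/def2-TZVP//B3LYP-D3(BJ)/def2-SVP in the gas phase and a 20.9 kcal/mol barrier in free energy (low modes after Grimme, 1 M) above the reactant at its lowest located minimum at ωB97M-V/def2-TZVP//B3LYP-D3(BJ)/def2-SVP in the gas phase.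

The count can also start at the minimum that the path itself reaches on the reactant side. That start gives a 22.2 kcal/mol barrier in electronic energy above the minimum at the reactant end of the path at ωB97M-V/def2-TZVP//B3LYP-D3(BJ)/def2-SVP in the gas phase.

What remains is where the step leads. The step shows a -19.7 kcal/mol reaction energy in electronic energy between the minima at the two ends of the path at ωB97M-V/def2-TZVP//B3LYP-D3(BJ)/def2-SVP in the gas phase. The calculation also returns a -26.2 kcal/mol reaction energy in electronic energy between the minima at the two ends of the path at B3LYP-D3(BJ)/def2-SVP in the gas phase. The third figure is a -23.1 kcal/mol reaction energy in electronic energy between the separate, relaxed molecules of the two sides at ωB97M-V/def2-TZVP//B3LYP-D3(BJ)/def2-SVP in the gas phase. The blind forecast of -23.0 kcal/mol for the reaction energy in electronic energy between the separate, relaxed molecules of the two sides at ωB97M-V/def2-TZVP//B3LYP-D3(BJ)/def2-SVP in the gas phase was 0.1 kcal/mol too high, which counts as a hit.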